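`C[C:7](=O)[C@@:6]1(C)[CH:9]=[CH:4][C:2](c2ccc(Cl)cc2)=[CH:5]1`

In the reactant, C6 is a ring carbon with four carbon neighbours: it carries a methyl group and an acetyl group, whose carbonyl carbon is C7, and it lies between C9 and C5 in a five-membered ring. C5 bears one hydrogen and is doubly bonded to C2, and C2 carries a para-chlorophenyl group. C9 bears one hydrogen and is doubly bonded to C4, and C4 is singly bonded to C2. The step reads `C[C:7](=O)[C@@:6]1(C)[CH:9]=[CH:4][C:2](c2ccc(Cl)cc2)=[CH:5]1>>C[C:7](=O)[C@H:5]1[C:6](C)=[CH:9][CH:4]=[C:2]1c1ccc(Cl)cc1`. As drawn, from left to right, this step is a [1,5]-sigmatropic shift of an acyl group around a cyclopentadiene ring. The acetyl group moves from C6 to the neighbouring ring carbon: C7-C5 forms and C7-C6 breaks. The methyl group stays on C6, and C5 ends with its hydrogen and the acetyl group. Within the ring, C6-C9 rises to a double bond and C2-C4 rises to a double bond, while C5-C2 drops to a single bond and C4-C9 drops to a single bond.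

The saddle point and the minima on both sides were optimised at B3LYP-D3(BJ)/def2-SVP in the gas phase, and the other two levels are single points on those geometries. How high is the barrier at the geometry's own level, and what is the reaction energy there? How far do those numbers differ at the other levels? Unless something else is named, an energy here is an electronic energy at B3LYP-D3(BJ)/def2-SVP in the gas phase, and a barrier is counted from the reactant at its lowest located minimum. For this step, the calculation finds a barrier of 17.6 kcal/mol in electronic energy above the reactant at its lowest located minimum at B3LYP-D3(BJ)/def2-SVP in the gas phase. The two sides are separated by a reaction energy in electronic energy between the separate, relaxed molecules of the two sides at B3LYP-D3(BJ)/def2-SVP in the gas phase that comes to -6.0 kcal/mol.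

The next single point uses PBE0-D3(BJ)/def2-SVP, which shares its basis set with the geometry's own level. This single point yields a barrier of 15.9 kcal/mol in electronic energy above the reactant at its lowest located minimum at PBE0-D3(BJ)/def2-SVP//B3LYP-D3(BJ)/def2-SVP in the gas phase. For the two sides it yields a reaction energy in electronic energy between the separate, relaxed molecules of the two sides at PBE0-D3(BJ)/def2-SVP//B3LYP-D3(BJ)/def2-SVP in the gas phase that comes to -6.1 kcal/mol. In electronic energy in the gas phase, the change from B3LYP-D3(BJ)/def2-SVP to PBE0-D3(BJ)/def2-SVP//B3LYP-D3(BJ)/def2-SVP lowers the barrier, counted from the reactant at its lowest located minimum, by 1.6 kcal/mol.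

The remaining single point uses M06-2X/def2-TZVP, with a different functional and a different basis set. The saddle point now stands at a barrier of 18.7 kcal/mol in electronic energy above the reactant at its lowest located minimum at M06-2X/def2-TZVP//B3LYP-D3(BJ)/def2-SVP in the gas phase. The two sides now show a reaction energy in electronic energy between the separate, relaxed molecules of the two sides at M06-2X/def2-TZVP//B3LYP-D3(BJ)/def2-SVP in the gas phase that comes to -4.9 kcal/mol. In electronic energy in the gas phase, the change from B3LYP-D3(BJ)/def2-SVP to M06-2X/def2-TZVP//B3LYP-D3(BJ)/def2-SVP raises the barrier, counted from the reactant at its lowest located minimum, by 1.2 kcal/mol.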